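Which bonds change in this step, and where does its computed barrier stand among the steps of its class?

The groups at the reacting atoms can be read straight from the drawing, `[CH:5]#[N+:7][S-:1].CC(=O)c1ccc([C:2]#[CH:6])cc1>>CC(=O)c1ccc(-[c:2]2[s:1][n:7][cH:5][cH:6]2)cc1`: one hydrogen sits on C5, one on C6, and C2 carries a benzene ring with an acetyl group para to the alkyne.

The step drawn here, read from left to right, is a 1,3-dipolar cycloaddition of a nitrile sulfide to an alkyne.

The nitrile sulfide `[CH:5]#[N+:7][S-:1]` is a chain of three heavy atoms: C5 is triple-bonded to N7, which bears the formal positive charge, and N7 is singly bonded to S1, which bears the formal negative charge. The alkyne `CC(=O)c1ccc([C:2]#[CH:6])cc1` has its triple bond between C6 and C2, with C6 as the terminal carbon. Two bonds form: S1-C2 joins sulfur to the aryl-bearing carbon, and C5-C6 joins the two carbons that bear hydrogen. The product `CC(=O)c1ccc(-[c:2]2[s:1][n:7][cH:5][cH:6]2)cc1` has a five-membered ring of S1, C2, C6, C5 and N7, and it carries no formal charges.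

As its zero a barrier has the separated molecules; all barriers rest on electronic energies from B3LYP-D3(BJ)/def2-SVP; no structure was relaxed in a solvent model: each such model acts on the gas-phase geometries as they are.

This step's barrier stands at 5.3 kcal/mol in the gas phase and at 6.4 kcal/mol in a conductor-like polarizable continuum model of toluene: a change of +1.1 kcal/mol.

Taking the 413 counted steps of the class together, the shifts centre on a median of +1.3 kcal/mol, with eight of ten inside +1.0 kcal/mol to +2.0 kcal/mol; this step is one of the counted; it lies within that span.

Where a further step of this class comes in, the barrier in the conductor-like model of toluene is estimated as the one in the gas phase plus 1.3 kcal/mol, plus or minus 0.7 kcal/mol, the farthest that the span runs from its median; such a margin leaves the continuum model's own error aside; at 0.7 kcal/mol the margin is over half of the median's 1.3 kcal/mol: the rule says which way the barrier shifts rather than how far.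

For the step at hand, 5.3 kcal/mol plus 1.3 kcal/mol gives 6.6 kcal/mol; the calculation in the conductor-like model of toluene gives 6.4 kcal/mol, and that leaves 0.2 kcal/mol, inside the margin; had nothing been added, 1.1 kcal/mol would lie between the two.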